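To see which bonds have to be made and broken, begin with the drawing: `C[C:1](/[CH:7]=[C:5](/Oc1ccccc1)[CH:2]=[CH2:9])=[C:4]=O>>C[C:1]1=[CH:7][C:5](Oc2ccccc2)=[CH:2][CH2:9][C:4]1=O`. The step drawn here, read from left to right, is a six-electron ring closure of a dienylketene to a cyclohexa-2,4-dienone. One bond has to be made, C4-C9, and no bond has to be broken outright: no atom leaves its partner. The reactant `[CH2:9]=[CH:2]/[C:5](=[CH:7]\[C:1](C)=[C:4]=O)Oc1ccccc1` is an open chain with C4 and C9 at its two reacting ends. C4 is the central carbon of the ketene, double-bonded to its oxygen on one side and to C1 on the other. C1 carries a methyl group and is joined by a single bond to C7, a carbon with one hydrogen. C7 is double-bonded to C5, and C5 carries a phenoxy group through its oxygen. C5 is joined by a single bond to C2, and C2 is double-bonded to C9, a methylene end. C4-C9 forms and closes the ring. C4-C1 drops to a single bond, as do C7-C5 and C2-C9. C1-C7 rises to a double bond, and C5-C2 rises to a double bond. The product `C[C:1]1=[CH:7][C:5](Oc2ccccc2)=[CH:2][CH2:9][C:4]1=O` has a ring of six carbons. In that ring, the carbonyl carbon C4 has C1 and C9 as its neighbours. Nothing was optimised in a solvent model: the gas-phase geometries are kept, and the energy in such a model is computed on them as they are; each barrier stands above the minimum at the reactant end of the path; one level serves throughout, B3LYP-D3(BJ)/def2-SVP, and the energies are electronic. This step's barrier is 7.7 kcal/mol in the gas phase and 7.5 kcal/mol in a conductor-like polarizable continuum model of toluene; that makes a shift of -0.2 kcal/mol. Among the steps counted for the class, 67 in all, eight of ten shifts lie from -0.3 kcal/mol to -0.1 kcal/mol, around a median of -0.2 kcal/mol; this step is one of the counted; it lies within that span. Should a further step of the class come up, to get the barrier in the conductor-like model of toluene, take 0.2 kcal/mol off the one in the gas phase; the margin on that is 0.1 kcal/mol, the farthest that the span runs from its median; the margin is on the shift alone, not on how true the continuum model is. For the step at hand, 7.7 kcal/mol less 0.2 kcal/mol gives 7.5 kcal/mol, the very value computed in the conductor-like model of toluene, to the tenth; with nothing taken off the gap would be 0.2 kcal/mol.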